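`CC(=O)[CH:3]=[N+:5]=[N-:2].CC(=O)N[C:4](C)=[CH2:1]`

Five atoms carry the whole change in this step: C1, C4, N2, N5 and C3, and at the saddle point they form a ring of five reacting atoms, with the ketone carbonyl group s-trans to the C3-N5 double bond. Three of them come from the diazo ketone `CC(=O)[CH:3]=[N+:5]=[N-:2]`, where C3 bears the acetyl group and N2 is the end nitrogen with the formal negative charge. The other two come from the enamide `CC(=O)N[C:4](C)=[CH2:1]`, where C1 is the methylene end and C4 holds a methyl group and the acetamide nitrogen.

Reading the structures forward, C3-C1 forms and N2-C4 forms, two new bonds in the same step. As drawn, C3-N5 drops to a single bond and C1-C4 drops to a single bond. What comes out is `CC(=O)N[C@:4]1(C)[N:2]=[N:5][C@H:3](C(C)=O)[CH2:1]1`, a ring as drawn with two adjacent nitrogens joined by a double bond, a methylene carbon, and two stereocentres at C3 and C4.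

That much can be read from the drawings. The energies cannot. How high is the climb to this saddle point? And how far does the answer depend on the level that is asked? The saddle point and the minima on both sides were optimised once, and each further level was applied as a single point to those structures. For what comes next, the level is B3LYP-D3(BJ)/def2-SVP in the gas phase and the energies are given in electronic energy, unless something else is named; a barrier is counted from the separated molecules.

Starting with the geometry's own level, the calculation finds a barrier in electronic energy above the separated molecules at B3LYP-D3(BJ)/def2-SVP in the gas phase that comes to 14.1 kcal/mol. The next level in line returns a barrier in electronic energy above the separated molecules at M06-2X/def2-TZVP//B3LYP-D3(BJ)/def2-SVP in the gas phase that comes to 21.8 kcal/mol. The third one yields a barrier in electronic energy above the separated molecules at ωB97X-D/def2-TZVP//B3LYP-D3(BJ)/def2-SVP in the gas phase that comes to 21.4 kcal/mol.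

What about the energy of the finished ring against the two starting molecules? In the same order of levels, the computed values begin with a reaction energy in electronic energy between the separate, relaxed molecules of the two sides at B3LYP-D3(BJ)/def2-SVP in the gas phase that comes to -28.3 kcal/mol. Next stands a reaction energy in electronic energy between the separate, relaxed molecules of the two sides at M06-2X/def2-TZVP//B3LYP-D3(BJ)/def2-SVP in the gas phase that comes to -30.8 kcal/mol. The series closes with a reaction energy in electronic energy between the separate, relaxed molecules of the two sides at ωB97X-D/def2-TZVP//B3LYP-D3(BJ)/def2-SVP in the gas phase that comes to -30.8 kcal/mol.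

Anyone quoting a barrier for this step has to say which level it belongs to, and the differences are worth having as numbers of their own. As for the first change of level, going from B3LYP-D3(BJ)/def2-SVP to M06-2X/def2-TZVP//B3LYP-D3(BJ)/def2-SVP, in electronic energy in the gas phase, raises the barrier, counted from the separated molecules, by 7.7 kcal/mol. As for the second, going from B3LYP-D3(BJ)/def2-SVP to ωB97X-D/def2-TZVP//B3LYP-D3(BJ)/def2-SVP, in electronic energy in the gas phase, raises the barrier, counted from the separated molecules, by 7.3 kcal/mol.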